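Two bonds have to be made in `[CH:6]#[N+:3][CH2-:7].N#CC[C:4]1=[CH:9]CCCC1>>N#CC[C@@:4]12CCCC[C@@H:9]1[CH:6]=[N:3][CH2:7]2`: C6-C9 and C7-C4. No bond is drawn as breaking. C9-C4, drawn double, drops to a single bond, and C6-N3, drawn triple, drops to a double bond.

On one side stands a three-atom unit: C6 carries a hydrogen and is triply bonded to N3, which bears the positive charge, while the methylene end C7 bears the negative one. On the other side, C4 and C9 are the two alkene carbons of a six-membered ring, and C4 carries the cyanomethyl group. The product has a new five-membered ring fused to the six-membered ring.

As drawn, from left to right, this step is a 1,3-dipolar cycloaddition of a nitrile ylide to an alkene.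

How high is the barrier of this step, and what does its height depend on? Does the kind of energy change the number? Does the point where the count starts change it?

A word on the energies: unless something else is named, an energy here is an electronic energy at ωB97M-V/def2-TZVP on geometries from B3LYP-D3(BJ)/def2-SVP in the gas phase and a barrier is counted from the separated molecules. For the bare saddle point the calculation finds a barrier that comes to 12.0 kcal/mol above the separated molecules, in electronic energy at ωB97M-V/def2-TZVP//B3LYP-D3(BJ)/def2-SVP in the gas phase.

What happens once the vibrations enter? Zero-point energy is the vibrational energy that a molecule retains even at absolute zero. With this term the step has a barrier that comes to 13.5 kcal/mol above the separated molecules, in electronic energy with zero-point energy at ωB97M-V/def2-TZVP//B3LYP-D3(BJ)/def2-SVP in the gas phase.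

Where does enthalpy place the saddle point? The step shows a barrier that comes to 12.8 kcal/mol above the separated molecules, in enthalpy at ωB97M-V/def2-TZVP//B3LYP-D3(BJ)/def2-SVP in the gas phase.

And free energy? Here the step meets a barrier that comes to 25.5 kcal/mol above the separated molecules, in free energy (harmonic, 1 atm) at ωB97M-V/def2-TZVP//B3LYP-D3(BJ)/def2-SVP in the gas phase. Another treatment of the low modes gives a barrier that comes to 25.9 kcal/mol above the separated molecules, in free energy (low modes after Grimme, 1 atm) at ωB97M-V/def2-TZVP//B3LYP-D3(BJ)/def2-SVP in the gas phase. A change of standard state brings a barrier that comes to 23.6 kcal/mol above the separated molecules, in free energy (harmonic, 1 M) at ωB97M-V/def2-TZVP//B3LYP-D3(BJ)/def2-SVP in the gas phase. With both changes in place, the step has a barrier that comes to 24.0 kcal/mol above the separated molecules, in free energy (low modes after Grimme, 1 M) at ωB97M-V/def2-TZVP//B3LYP-D3(BJ)/def2-SVP in the gas phase.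

From where should the count start? So far the zero has been the separated molecules. The two partners also form a complex, and this minimum at the reactant end of the path is a second zero. Counted from there, the calculation arrives at a barrier that comes to 16.3 kcal/mol above the complex of the two partners, in electronic energy at ωB97M-V/def2-TZVP//B3LYP-D3(BJ)/def2-SVP in the gas phase. The same zero in free energy yields a barrier that comes to 20.3 kcal/mol above the complex of the two partners, in free energy (harmonic, 1 atm) at ωB97M-V/def2-TZVP//B3LYP-D3(BJ)/def2-SVP in the gas phase.

How far apart do the two zeros lie at the level of the geometries? That gap has its own value.

Counted from the complex of the two partners the barrier in electronic energy at B3LYP-D3(BJ)/def2-SVP in the gas phase is 5.3 kcal/mol higher than counted from the separated molecules. The depth of the complex is no sharp number here: in a double-zeta basis close partners borrow each other's basis functions, and that lowers both the complex and the transition state by a few kcal/mol against the separated molecules.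

Where does the step lead? The path has a reaction energy of -69.9 kcal/mol between the minima at the two ends of the path, in electronic energy at ωB97M-V/def2-TZVP//B3LYP-D3(BJ)/def2-SVP in the gas phase. The path also shows a reaction energy of -62.2 kcal/mol between the minima at the two ends of the path, in electronic energy at B3LYP-D3(BJ)/def2-SVP in the gas phase.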